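In `C[C:2]1=[N+:1]([O-:3])CCC1` the carbon C2 carries a methyl group and a ring methylene, and it is double-bonded to N1 inside a five-membered ring; N1 bears the formal positive charge and the oxygen O3 the formal negative charge. In `C/[CH:7]=[CH:5]/C` the alkene carbons C5 and C7 each carry one methyl group and one hydrogen, and the double bond is drawn trans. The step joins them as `C[C:2]1=[N+:1]([O-:3])CCC1.C/[CH:7]=[CH:5]/C>>C[C@@:2]12CCC[N:1]1[O:3][C@H:5](C)[C@H:7]2C`. The step drawn here, read from left to right, is a 1,3-dipolar cycloaddition of a nitrone to an alkene.

Two bonds form, C2-C7 and O3-C5, and they close a new ring of the five atoms C2, N1, O3, C5 and C7. C2-N1 drops to a single bond, and C7-C5 drops to a single bond. C2 ends with no hydrogen, and C5 and C7 each keep their methyl group.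

How high should the barrier be, judging from these structures? The forecaster reasoned that the methyl groups on C2, C5 and C7 would be brought close as the new bonds form, and that this would raise the barrier above that of unsubstituted partners. The forecaster reasoned that the ring would hold the nitrone in the geometry the addition needs, and that no large penalty would be paid. The alkene was thought to pair reasonably with the nitrone. The forecaster concluded that the barrier would stand only somewhat above that reference. The forecaster argued that two double bonds giving way to two new single bonds should make the step clearly downhill, and that the quaternary carbon at C2 should moderate that gain.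

Here the level is ωB97M-V/def2-TZVP//B3LYP-D3(BJ)/def2-SVP in the gas phase, energies are told in electronic energy and a barrier is measured from the separated molecules, save where something else is named. The calculation arrives at a barrier that comes to 20.0 kcal/mol in electronic energy above the separated molecules at ωB97M-V/def2-TZVP//B3LYP-D3(BJ)/def2-SVP in the gas phase. The blind forecast of 18.0 kcal/mol for the barrier in electronic energy above the separated molecules at ωB97M-V/def2-TZVP//B3LYP-D3(BJ)/def2-SVP in the gas phase came out 2.0 kcal/mol too low, which counts as a hit.

One saddle point carries several barriers, each correct for its own kind of energy. The first correction gives a barrier that comes to 21.9 kcal/mol in electronic energy with zero-point energy above the separated molecules at ωB97M-V/def2-TZVP//B3LYP-D3(BJ)/def2-SVP in the gas phase. The enthalpy of activation is the enthalpy of the saddle point minus that of the separated molecules, which adds zero-point and thermal energies to the electronic difference. Thermal terms then give a barrier that comes to 20.9 kcal/mol in enthalpy above the separated molecules at ωB97M-V/def2-TZVP//B3LYP-D3(BJ)/def2-SVP in the gas phase. At B3LYP-D3(BJ)/def2-SVP in the gas phase, enthalpy in place of electronic energy moves the barrier, counted from the separated molecules, by 0.9 kcal/mol: the two values count as about the same. Next stands a barrier that comes to 35.3 kcal/mol in free energy (harmonic, 1 atm) above the separated molecules at ωB97M-V/def2-TZVP//B3LYP-D3(BJ)/def2-SVP in the gas phase. At B3LYP-D3(BJ)/def2-SVP in the gas phase, free energy (harmonic, 1 atm) in place of electronic energy raises the barrier, counted from the separated molecules, by 15.3 kcal/mol. The treatment of the low modes leads to a barrier that comes to 35.5 kcal/mol in free energy (low modes after Grimme, 1 atm) above the separated molecules at ωB97M-V/def2-TZVP//B3LYP-D3(BJ)/def2-SVP in the gas phase. The change of standard state brings a barrier that comes to 33.4 kcal/mol in free energy (harmonic, 1 M) above the separated molecules at ωB97M-V/def2-TZVP//B3LYP-D3(BJ)/def2-SVP in the gas phase. Both choices applied at once leave a barrier that comes to 33.6 kcal/mol in free energy (low modes after Grimme, 1 M) above the separated molecules at ωB97M-V/def2-TZVP//B3LYP-D3(BJ)/def2-SVP in the gas phase.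

Where the step leads is the last question. The path ends at a reaction energy that comes to -24.4 kcal/mol in electronic energy between the minima at the two ends of the path at ωB97M-V/def2-TZVP//B3LYP-D3(BJ)/def2-SVP in the gas phase. The same two minima show a reaction energy that comes to -17.0 kcal/mol in electronic energy between the minima at the two ends of the path at B3LYP-D3(BJ)/def2-SVP in the gas phase. The separated molecules give a reaction energy that comes to -30.6 kcal/mol in electronic energy between the separate, relaxed molecules of the two sides at ωB97M-V/def2-TZVP//B3LYP-D3(BJ)/def2-SVP in the gas phase. For the reaction energy, the blind forecast of -30.0 kcal/mol for the reaction energy in electronic energy between the separate, relaxed molecules of the two sides at ωB97M-V/def2-TZVP//B3LYP-D3(BJ)/def2-SVP in the gas phase came out 0.6 kcal/mol too high, which counts as a hit.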